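Start with what sits on the ring in `COC(=O)[C:7]1=[C:4](c2ccco2)[CH2:9][C:5](=O)[O:1][CH2:2]1>>COC(=O)[C:7]([C:4](c1ccco1)=[CH2:9])=[CH2:2].O=[C:5]=[O:1]`. The ring of the reactant has six atoms, five carbons and one oxygen. C7 carries the methyl ester group, joined through its carbonyl carbon, and C4 carries a furan ring, joined through the furan carbon next to the furan oxygen. C7 and C4 are the two ends of the ring's carbon-carbon double bond, so each of these groups sits directly on a doubly bonded carbon. C9 is a methylene between C4 and C5, and C5 is the ring's carbonyl carbon, with its oxygen outside the ring. C5 is also bonded to the ring oxygen O1. On its other side O1 is bonded to C2, a second methylene, and C2 is bonded to C7. Neither methylene carries a substituent.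

As drawn, from left to right, this step is a retro-hetero-Diels-Alder loss of carbon dioxide from a 3,6-dihydro-2-pyranone to a diene.

Two bonds of the ring break in this step: C9-C5 and C2-O1. C5 and O1 leave as one unit, with the carbonyl oxygen still on C5, and that unit is `O=[C:5]=[O:1]`. O1-C5 rises to a double bond. What stays behind is the open chain `COC(=O)[C:7]([C:4](c1ccco1)=[CH2:9])=[CH2:2]`. C9-C4 rises to a double bond, and C9 ends as a terminal methylene. C7-C2 rises to a double bond, and C2 ends as the other terminal methylene. C4-C7 drops to a single bond, and it links the two new double bonds of the diene. In that diene the furan ring stays on C4 and the methyl ester group stays on C7, each on an inner carbon of the chain C9, C4, C7, C2. The bonds inside the furan ring and the ester group stand outside the set of bonds that change. The path of this step runs from the ring compound at one end to the diene and carbon dioxide at the other.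

How far a bond has come means the share that it has made of its change in Wiberg bond order between the path's two ends; energies are electronic, at B3LYP-D3(BJ)/def2-SVP, in the gas phase, counted from the minimum at the reactant end of the path. The step has a barrier of 37.6 kcal/mol and a reaction energy of -2.7 kcal/mol. The saddle point in numbers: C9-C5 1.72 Å (bond order 0.66) and C2-O1 2.28 Å (bond order 0.23). On the mean the two breaking bonds have come 53% of their way at the saddle point; the 409 steps of its class computed alike show a median of 53%, eight of ten between 50% and 56%: this step lies inside that span. These steps split at their median reaction energy, -0.4 kcal/mol: the half with the lower reaction energies has its saddle points at a median of 53%, the other half at 54%: within a point of each other: in this class the two halves do not part; this step is of the half with the lower reaction energies. Taken class by class, 87 classes computed alike: the classes' saddle points lie at a median of 27% in the third with the most downhill median reaction energies (-107.9 kcal/mol to -31.5 kcal/mol), 39% in the middle third, 51% in the third at the uphill end (-9.5 kcal/mol to +39.7 kcal/mol); this step's class, at -0.4 kcal/mol, belongs to the last third; for related steps textbooks know this direction, the more downhill the earlier the saddle point, as the Hammond postulate. In 0 of every 100 steps of this step's class the bond that stands in C9-C5's place is further along at the saddle point than the one in C2-O1's, in 100 the other way round; in 0 the two are level or no call can be made; in this step C2-O1 is the further along. Within 3 points of the median of this step's class: there lie eight of ten or more of its steps, and so much a next step of the class has to allow for.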